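What has to be known before any energy is quoted? Start with the drawing: `[CH2:7]=[N+:3]=[N-:6].CCOC(=O)[C:8]1=[CH:4]CCCC1>>CCOC(=O)[C@@:8]12CCCC[C@@H:4]1[N:6]=[N:3][CH2:7]2`. The ester group sits on C8, and C8 is joined by its double bond to C4, a ring carbon that carries one hydrogen. That ring has six atoms as drawn. C7 is the methylene end of the diazo compound, joined to N3, and N6 stands at the other end. As drawn, from left to right, this step is a 1,3-dipolar cycloaddition of a diazo compound to an alkene.

Which bonds must change? C7-C8 forms and N6-C4 forms. C8-C4 drops to a single bond, and C7-N3 drops to a single bond. How high is the barrier to all this, and how much does its number depend on the level used? Both remain open until the structures are in hand.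

The saddle point, where C7, N3, N6, C4 and C8 form a ring of five atoms, and the minima on both sides were optimised at B3LYP-D3(BJ)/def2-SVP. Every other level is a single point on those structures. Here the level is B3LYP-D3(BJ)/def2-SVP in the gas phase, energies are told in electronic energy and a barrier is measured from the separated molecules, save where something else is named.

The two remaining levels differ from the geometry's own level in the basis set alone. What does the first of them do to the barrier? In electronic energy in the gas phase, the change from B3LYP-D3(BJ)/def2-SVP to B3LYP-D3(BJ)/6-31G(d)//B3LYP-D3(BJ)/def2-SVP lowers the barrier, counted from the separated molecules, by 1.8 kcal/mol. And the second? In electronic energy in the gas phase, the change from B3LYP-D3(BJ)/def2-SVP to B3LYP-D3(BJ)/def2-TZVP//B3LYP-D3(BJ)/def2-SVP raises the barrier, counted from the separated molecules, by 2.8 kcal/mol.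

A shift tells only the gap between two levels, so what are the barriers themselves? Level after level on the same structures (the saddle point and the minima on both sides, from B3LYP-D3(BJ)/def2-SVP), the barrier in electronic energy above the separated molecules in the gas phase reads 14.1 kcal/mol at B3LYP-D3(BJ)/def2-SVP, 12.3 kcal/mol at B3LYP-D3(BJ)/6-31G(d) and 16.9 kcal/mol at B3LYP-D3(BJ)/def2-TZVP.

The sceptic's last question concerns the two ends of the drawn equation: how much energy separates them? The step carries a reaction energy that comes to -30.8 kcal/mol in electronic energy between the separate, relaxed molecules of the two sides at B3LYP-D3(BJ)/def2-SVP in the gas phase. Beside it stands a reaction energy that comes to -34.3 kcal/mol in electronic energy between the separate, relaxed molecules of the two sides at B3LYP-D3(BJ)/6-31G(d)//B3LYP-D3(BJ)/def2-SVP in the gas phase. Then comes a reaction energy that comes to -25.8 kcal/mol in electronic energy between the separate, relaxed molecules of the two sides at B3LYP-D3(BJ)/def2-TZVP//B3LYP-D3(BJ)/def2-SVP in the gas phase. Outside that comparison, ωB97M-V/def2-TZVP, which benchmarks usually find more accurate, gives this step a barrier of 17.4 kcal/mol and a reaction energy of -36.7 kcal/mol on the same geometries.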